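In `CC(=O)[CH:6]=[N+:5]=[N-:1].C[C:4](C1CCC1)=[CH2:9]>>CC(=O)[C@H:6]1[N:5]=[N:1][CH2:9][C@:4]1(C)C1CCC1` two bonds have to be made, C6-C4 and N1-C9. C6-N5 drops to a single bond. C4-C9 drops to a single bond as well. N5-N1 is drawn as a double bond on both sides. The step drawn here, read from left to right, is a 1,3-dipolar cycloaddition of a diazo compound to an alkene.

Read the two partners atom by atom. In `CC(=O)[CH:6]=[N+:5]=[N-:1]` the chain runs C6, N5, N1: C6 carries one hydrogen and the acetyl group, and N1 is the terminal atom. In `C[C:4](C1CCC1)=[CH2:9]` C4 and C9 are the two carbons of the double bond: C4 carries a methyl group and a cyclobutyl ring, and C9 is a methylene end. The new bonds join the ends of the chain to the ends of that double bond: C6 goes to C4, and N1 goes to C9. The drawn product `CC(=O)[C@H:6]1[N:5]=[N:1][CH2:9][C@:4]1(C)C1CCC1` holds a ring of five atoms, C6, N5, N1, C9 and C4. C6 keeps its hydrogen and its acetyl group. C4 now has four carbon neighbours: C6, C9, the methyl carbon and a carbon of the cyclobutyl ring. Both C6 and C4 are drawn with a defined configuration.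

What is open is where the transition state lies on the way from the two partners to this ring, how high it stands, and what lengths the two new bonds have along the path. Two conventions come in here. By bond order is meant the Wiberg bond order in the IAO basis, by charge the IAO charge. Here the level is B3LYP-D3(BJ)/def2-SVP in the gas phase, energies are told in electronic energy and a barrier is measured from the complex of the two partners, save where something else is named. Along the path the bonds change in one stage.

Where does the transition state lie? The transition state is reached at 43% of the stretch of the path in which the bonds change.

Is that early or late? Early or late is judged here by the bond orders: on average the two forming bonds have come 37% of their way at the transition state (early under 40%, late over 60%), which makes it early; the place on the way, in per cent of the stretch, is a second measure. In this transition state the carbonyl group on C6 is s-trans, with its oxygen on the side of its bond to C6 away from the double bond C6-N5.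

How high does the transition state stand? The calculation gives a barrier that comes to 24.3 kcal/mol in electronic energy above the complex of the two partners at B3LYP-D3(BJ)/def2-SVP in the gas phase. Beside it stands a barrier that comes to 27.3 kcal/mol in electronic energy above the complex of the two partners at ωB97M-V/def2-TZVP//B3LYP-D3(BJ)/def2-SVP in the gas phase.

What lengths do C6-C4 and N1-C9 have at the middle of the stretch? The point at 50% of the stretch of the path in which the bonds change has an electronic energy at B3LYP-D3(BJ)/def2-SVP in the gas phase of 23.7 kcal/mol above the complex of the two partners, with 2.21 Å for C6-C4 (bond order 0.42), 2.06 Å for N1-C9 (0.49).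

And further on, what lengths do C6-C4 and N1-C9 reach? The point at 98% of that stretch has an energy of -7.0 kcal/mol, with 1.71 Å for C6-C4 (bond order 0.88), 1.58 Å for N1-C9 (0.94). The path goes on beyond the point at 98% of that stretch: the energy there is still 9.4 kcal/mol above the minimum at the product end of the path. The calculation arrives at a reaction energy that comes to -16.4 kcal/mol in electronic energy between the minima at the two ends of the path at B3LYP-D3(BJ)/def2-SVP in the gas phase. This step's reaction energy is better taken from ωB97M-V/def2-TZVP, which on the same geometries gives -24.4 kcal/mol.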